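Which bonds change in this step, and how far is its barrier corrected?

Take the groups at the reacting atoms first, in the reaction as drawn: `N#C[C:6](=[CH2:9])[CH-:1][N+:4]#[C:8]c1cccc([N+](=O)[O-])c1>>N#C[C:6]1=[CH:1][N:4]=[C:8](c2cccc([N+](=O)[O-])c2)[CH2:9]1`. As drawn, from left to right, this step is a 1,5-electrocyclisation of a C-vinyl nitrile ylide.

On the left, C6 carries a cyano group and is joined by a double bond to C9, a methylene end with two hydrogens. C6 is also bonded to C1, which bears one hydrogen and the formal negative charge. Next to C1 stands N4 with the formal positive charge, and N4 is joined by a triple bond to C8. C8 bears a phenyl ring with a nitro group in the meta position. Read along the chain, the five atoms run C9, C6, C1, N4, C8, and the two ends of that chain, C9 and C8, are the atoms that meet.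

C8-C9 forms, and this new bond closes a five-membered ring of those atoms. C8-N4 drops to a double bond. C6-C9 drops to a single bond. C1-C6 rises to a double bond. In the product, `N#C[C:6]1=[CH:1][N:4]=[C:8](c2cccc([N+](=O)[O-])c2)[CH2:9]1`, C9 is a ring methylene bonded to C6 and C8, C8 bears the nitrophenyl ring and a double bond to N4, and neither C1 nor N4 carries a formal charge.

One level throughout, B3LYP-D3(BJ)/def2-SVP, gas phase, geometries and harmonic frequencies included; in this class one molecule passes through the saddle point; each barrier is taken from the reactant at its lowest located minimum. At absolute zero the vibrations still hold energy, the zero-point energy; its change up to the saddle point corrects the electronic barrier. A correction of -0.1 kcal/mol leads from this step's barrier of 12.4 kcal/mol in electronic energy to 12.3 kcal/mol with zero-point energy. Among 145 steps of this class the correction runs from -0.6 kcal/mol to -0.2 kcal/mol in four cases of five, with -0.4 kcal/mol as its median; the step told here lies over that range. With 0.4 kcal/mol taken off, the electronic barrier met the barrier with zero-point energy within 0.2 kcal/mol in at least four of five counted steps; the same serves for a further step of the class. Here: 12.4 kcal/mol less 0.4 kcal/mol leaves 12.0 kcal/mol, against 12.3 kcal/mol computed: 0.3 kcal/mol apart, outside the margin.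

How often such an estimate holds was counted on some computed cases of the class; for further cases it may hold less often.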